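At the reactant end of the path stand two molecules, `COC(=O)C[N+:5](=[CH2:3])[O-:6]` and `CN(C)[C:7]#[C:1]C`, with all their bonds as drawn. The whole change as drawn is `COC(=O)C[N+:5](=[CH2:3])[O-:6].CN(C)[C:7]#[C:1]C>>COC(=O)C[N:5]1[CH2:3][C:7](N(C)C)=[C:1](C)[O:6]1`. As drawn, from left to right, this step is a 1,3-dipolar cycloaddition of a nitrone to an alkyne.

In the nitrone, C3 is a methylene end joined by a double bond to N5. N5 carries a formal positive charge and O6 a formal negative charge, and the third substituent on N5 is a methylene group that leads on to a methyl ester group. The unit C3, N5, O6 thus has C3 and O6 as its two ends. In the alkyne, C7 and C1 are joined by a triple bond; C7 bears the dimethylamino group and C1 a methyl group.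

In the drawn product, `COC(=O)C[N:5]1[CH2:3][C:7](N(C)C)=[C:1](C)[O:6]1`, a ring of five atoms runs N5, C3, C7, C1, O6 and back to N5. Two bonds form: C3-C7 joins the methylene carbon to the alkyne carbon with the dimethylamino group, and O6-C1 joins the oxygen to the alkyne carbon with the methyl group. The dimethylamino group therefore stands on the ring carbon next to C3, and the methyl group on the ring carbon next to O6. C3-N5 drops to a single bond. C7-C1 is drawn triple on the left and double on the right. N5-O6 is drawn single on both sides. The product carries formal charges on neither N5 nor O6, and every atom of both molecules is found in it.

What the drawing leaves open is the energy along the path, the place of the transition state and the height of its barrier. For the energies, unless something else is named, barriers are counted from the complex of the two partners and given in electronic energy, in the gas phase, at B3LYP-D3(BJ)/def2-SVP. By bond order is meant the Wiberg bond order in the IAO basis, by charge the IAO charge.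

The atoms to look at are the pairs C3, C7 and O6, C1. The point at 25% of the stretch of the path in which the bonds change has an electronic energy at B3LYP-D3(BJ)/def2-SVP in the gas phase of 15.2 kcal/mol above the complex of the two partners, with 2.52 Å for C3-C7 (bond order 0.14), 2.29 Å for O6-C1 (0.15).

Where does the transition state lie? The transition state is reached at 40% of the stretch of the path in which the bonds change.

How high does it stand? The calculation gives a barrier of 17.3 kcal/mol in electronic energy above the complex of the two partners at B3LYP-D3(BJ)/def2-SVP in the gas phase. Beside it stands a barrier of 19.6 kcal/mol in electronic energy above the complex of the two partners at ωB97M-V/def2-TZVP//B3LYP-D3(BJ)/def2-SVP in the gas phase.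

How far have the two forming bonds come at that saddle point? Early or late is judged here by the bond orders: on average the two forming bonds have come 29% of their way at the transition state (early under 40%, late over 60%), which makes it early; the place on the way, in per cent of the stretch, is a second measure. The path runs in one stage.

The next bonds to look at are C3-C7 and O6-C1. The point at 100% of the stretch of the path in which the bonds change has an electronic energy at B3LYP-D3(BJ)/def2-SVP in the gas phase of 31.2 kcal/mol below the complex of the two partners, with 1.59 Å for C3-C7 (bond order 0.95), 1.44 Å for O6-C1 (0.95).

The path goes on beyond the point at 100% of that stretch: the energy there is still 12.7 kcal/mol above the minimum at the product end of the path. The whole step comes to a reaction energy of -43.9 kcal/mol in electronic energy between the minima at the two ends of the path at B3LYP-D3(BJ)/def2-SVP in the gas phase.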